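`CO[C:2](=[O:7])[CH-:8][N+:4]#[C:6]c1ccc(F)cc1>>CO[c:2]1[o:7][c:6](-c2ccc(F)cc2)[n:4][cH:8]1`

`CO[C:2](=[O:7])[CH-:8][N+:4]#[C:6]C(F)(F)F>>CO[c:2]1[o:7][c:6](C(F)(F)F)[n:4][cH:8]1`

The pair shown is made of two reactions of a single class: each time, from left to right as drawn, a ring closure of a C-acyl nitrile ylide to an oxazole.

The 4-fluorophenyl member and the trifluoromethyl member share one reacting framework: the five atoms C2, O7, C8, N4 and C6, with a methoxy group on C2. On the left-hand side of each reaction stands an open-chain nitrile ylide. Its ester carbon C2 is double-bonded to O7 and joined to C8, a carbon with one hydrogen and a formal negative charge; C8 is bonded to N4, which has a formal positive charge, and N4 is triply bonded to C6. On the right-hand side stands a neutral oxazole, a five-membered ring of C2, O7, C6, N4 and C8. The right-hand side has a bond that the left-hand side has not: C6-O7, which closes the ring. C8-C2 rises to a double bond. C2-O7 drops to a single bond. The triple bond C6-N4 is gone, and a double bond stands between these atoms. The changed group is a 4-fluorophenyl group in one member and a trifluoromethyl group in the other. On both sides it sits directly on C6, an atom whose bonds change: at the end of the open chain on the left, and on the ring carbon between O7 and N4 on the right.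

Reaction energies are ranked with their signs, the more negative being the lower, and not ranked at 1.0 kcal/mol or less apart; the reaction energies compared come from the single level B3LYP-D3(BJ)/def2-SVP, for the gas phase; right-hand side less left-hand side, taken between the reactant and the product, each at its lowest located minimum: that is either member's reaction energy; neither kind of energy has structures of its own: structures and harmonic frequencies are those of B3LYP-D3(BJ)/def2-SVP; free energy is meant at 298.15 K, with each molecule as an ideal gas at 1 atm.

The 4-fluorophenyl member has a reaction energy of -24.0 kcal/mol in electronic energy, the trifluoromethyl member one of -23.7 kcal/mol; the two differ by 0.3 kcal/mol: too close to call.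

The reaction energies in free energy are -19.2 kcal/mol (the 4-fluorophenyl member) and -21.1 kcal/mol (the trifluoromethyl member): the trifluoromethyl member is lower in reaction energy by 1.9 kcal/mol.

The difference, the trifluoromethyl member's reaction energy less the 4-fluorophenyl member's, is itself a reaction energy: that of a formal exchange, the trifluoromethyl member's reaction run forwards and the 4-fluorophenyl member's run backwards.

As the kind of energy changes, the 4-fluorophenyl member's reaction energy shifts by +4.8 kcal/mol, the trifluoromethyl member's by +2.6 kcal/mol; with its sign, the difference is +0.3 kcal/mol before and -1.9 kcal/mol after the change, 2.2 kcal/mol apart.

For this class the count runs over 40 pairs, which draw on 41 reactions: 0.7 kcal/mol is the median size of a difference's change, 4.3 kcal/mol that of a reaction energy's shift; in eight pairs out of ten the change is 1.2 kcal/mol or less; ranking is possible in electronic energy for 29 pairs: in free energy the ranking comes out the same in 23, opposite in none, too close to call in 6; this pair was itself counted for the class.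

On a further pair from this class, carry the difference in electronic energy over unchanged; eight times out of ten the difference in free energy lies within 1.2 kcal/mol of that; the lower member stays the lower in 23 of 29 pairs that can be ranked; for a single reaction energy the median shift is 4.3 kcal/mol: at least twice a difference's 0.7 kcal/mol; the accuracy of the harmonic treatment is not what these counts test.

The rule, applied to this pair, misses by 2.2 kcal/mol, outside the 1.2 kcal/mol allowed; and a ranking is possible in free energy (the trifluoromethyl member lower) but not in electronic energy.

How often such an estimate holds was counted on some computed cases of the class; for further cases it may hold less often.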